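Read the groups off the drawing, and start with the whole step: `CCO[C@H:8]1[O:6][O:2][O:3][CH2:4]1>>[O+:3]([O-:2])=[CH2:4].CCO[CH:8]=[O:6]`.

As drawn, from left to right, this step is a cycloreversion of a primary ozonide to a carbonyl oxide and a carbonyl compound.

What sits on the two ring carbons? C8 carries an ethoxy group and one hydrogen and is drawn as a stereocentre, while C4 is a methylene with its two hydrogens. The ring has five members, C8, O6, O2, O3 and C4, and you can count three oxygens in a row between the two carbons. Which bonds go? C4-C8 breaks and O2-O6 breaks. What do the two fragments become? O6-C8 rises to a double bond, and you have ethyl formate, `CCOC=O`, which has no stereocentre. C4-O3 rises to a double bond, and you have the carbonyl oxide `[CH2:4]=[O+:3][O-:2]`, with a formal plus charge on O3 and a formal minus charge on the terminal O2.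

A barrier is counted from the reactant at its lowest located minimum; the level is B3LYP-D3(BJ)/def2-SVP throughout, and the kind of energy is electronic; a solvent model enters by single points alone, on the geometries optimised in the gas phase.

In the gas phase this step's barrier is 14.0 kcal/mol; in a conductor-like polarizable continuum model of acetonitrile it is 12.2 kcal/mol; the shift with the change of medium is -1.8 kcal/mol.

With 32 steps of this class counted, the shift of the barrier has -3.1 kcal/mol as its median and -3.6 kcal/mol to -2.4 kcal/mol as the span of eight in ten; this step, itself counted, lies above that span.

With a further step of the class in view, to get the barrier in the conductor-like model of acetonitrile, take 3.1 kcal/mol off the one in the gas phase, plus or minus 0.7 kcal/mol, the farthest that the span runs from its median; such a margin leaves the continuum model's own error aside.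

Carried out on this step, the rule gives 14.0 kcal/mol less 3.1 kcal/mol, that is 10.9 kcal/mol, while the conductor-like model of acetonitrile gives 12.2 kcal/mol; the two lie 1.3 kcal/mol apart, outside the margin; without the 3.1 kcal/mol of the rule the gap is 1.8 kcal/mol.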